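The two partners differ at their ends, and this can be read off the drawings. The azomethine ylide `C/[N+:6]([CH2-:2])=[CH:7]/C` has a methyl group on N6, which carries the formal positive charge and is double-bonded to C7. Its two carbon ends are unlike: C2 is a bare methylene with the formal negative charge, while C7 bears a methyl group and one hydrogen. The alkyne `C[C:3]#[C:4]C(F)(F)F` has a methyl group on C3 and a trifluoromethyl group on C4.

Two bonds must form, and they can form in two orientations. On path 1, `C/[N+:6]([CH2-:2])=[CH:7]/C.C[C:3]#[C:4]C(F)(F)F>>C[N:6]1[CH2:2][C:4](C(F)(F)F)=[C:3](C)[C@@H:7]1C`, the new bonds are C7-C3 and C2-C4, giving `CC1=C(C(F)(F)F)CN(C)[C@H]1C`. On path 2, `C/[N+:6]([CH2-:2])=[CH:7]/C.C[C:3]#[C:4]C(F)(F)F>>C[N:6]1[CH2:2][C:3](C)=[C:4](C(F)(F)F)[C@@H:7]1C`, the new bonds are C7-C4 and C2-C3, giving `C[C:3]1=[C:4](C(F)(F)F)[C@H:7](C)[N:6](C)[CH2:2]1`. Each product is a five-membered ring that holds N6 and a double bond between C3 and C4. Path 1 sets the trifluoromethyl-bearing C4 beside the methylene carbon C2, and it puts the methyl-bearing C3 and C7 on neighbouring ring atoms. Path 2 sets C4 beside the methyl-bearing C7.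

The forecaster reasoned that the methyl group on C7 would push electron density onto that carbon. It reasoned, probably mistakenly (the unsubstituted C2 is likely the more nucleophilic carbon), that C7 would then be the stronger nucleophilic end. The forecaster thought that the trifluoromethyl group would polarize the triple bond and make C3 the site most open to attack by that end. On that reasoning, the pairing of C7 with C3 and C2 with C4 was thought to be the electronic match. The forecaster argued that path 2 would press the methyl-bearing C7 against the carbon that carries the trifluoromethyl group, and that path 1 would spare that contact. The forecaster expected that path 1 would have the lower barrier.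

Unless something else is named, an energy here is an electronic energy at ωB97M-V/def2-TZVP on geometries from B3LYP-D3(BJ)/def2-SVP in the gas phase and a barrier is counted from the separated molecules. For the barriers themselves, the blind forecast that path 1 would have the lower barrier does not hold: the barrier in electronic energy above the separated molecules at ωB97M-V/def2-TZVP//B3LYP-D3(BJ)/def2-SVP in the gas phase on path 2, -3.4 kcal/mol, and that on path 1, -3.1 kcal/mol, are about the same.

How far apart do the reacting carbons stand at the two saddle points? In both cases the reacting atoms form a ring of five atoms. The optimised structure on path 1 has 2.60 Å for C7-C3 and 2.55 Å for C2-C4 at the transition state of path 1. Its counterpart on path 2 has 2.54 Å for C7-C4 and 2.58 Å for C2-C3 at the transition state of path 2.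

Now the two barriers side by side. The barrier in electronic energy above the separated molecules at ωB97M-V/def2-TZVP//B3LYP-D3(BJ)/def2-SVP in the gas phase of path 1 and that of path 2 lie 0.3 kcal/mol apart, which counts as about the same. Path 2 and path 1 lie too close to name a winner.

What remains is a closer look at the two transition states, one question at a time. Bond orders are Wiberg bond orders in the IAO basis and charges are IAO charges, at B3LYP-D3(BJ)/def2-SVP. As for the two new bonds of path 1, C2-C4 and C7-C3 are about equally far along at the transition state of path 1. On the second path, C2-C3 and C7-C4 are about equally far along at the transition state of path 2. Placed on the whole route from reactants to products, the transition state is early in both paths.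

The methylene carbon offers a further point of comparison. The charge on C2 at the transition state of path 2, -0.34 e, and that at the transition state of path 1, -0.32 e, are about the same.

Next come the two products, which differ only in the orientation of the ring substituents. The reaction energy in electronic energy between the separate, relaxed molecules of the two sides at ωB97M-V/def2-TZVP//B3LYP-D3(BJ)/def2-SVP in the gas phase on path 2, -89.5 kcal/mol, and that on path 1, -89.6 kcal/mol, are about the same.

One further pair of barriers remains. The barrier in electronic energy above the separated molecules at B3LYP-D3(BJ)/def2-SVP in the gas phase on path 2, -6.6 kcal/mol, and that on path 1, -6.0 kcal/mol, are about the same.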